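The forecaster had the drawn structures, the list of bonds that change and the method to be used. It had no geometry, no energy and no orbital of the calculation. The drawings are quickly told: partner A is `[O-:3][N+:7]#[C:9]Cl`, which bears O3, N7 and C9, and partner B is `O=C1[CH:4]=[CH:6]C(=O)C(F)=C1`, which bears C4 and C6. In partner A the chlorine sits on C9, C9 is triply bonded to N7, and N7 carries the formal positive charge next to the negatively charged O3. In partner B the ring has six atoms, with two carbonyl groups opposite each other. C6 and C4 are the two hydrogen-bearing carbons of one ring double bond, while the fluorine sits on the other double bond. The product `O=C1C(F)=CC(=O)[C@H:4]2[O:3][N:7]=[C:9](Cl)[C@@H:6]12` has a new ring of five atoms fused to the old one. C9-C6 forms and O3-C4 forms, and the reacting atoms make a ring of five at the saddle point.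

From this the forecaster reasoned that the double bond between two carbonyl groups should be hungry for electrons. It expected the filled orbital of partner A to feed the empty orbital of partner B. The forecaster mistook the carbon end of partner A for the more nucleophilic end, which in a nitrile oxide is the oxygen, and so thought that the carbon-carbon distance should be the shorter of the two at the saddle point. The forecaster judged that the chlorine and the distant fluorine would leave the pairing well matched, so the barrier should come out low for an addition of this type. It also expected a strong release of energy, because two pi bonds would be traded for two sigma bonds. The forecaster concluded that the saddle point should therefore still look like the starting molecules, with both new bonds long.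

Now the geometry of the optimised saddle point. It has a single imaginary frequency of 356i cm-1, and the path has a single stage. The carbon-carbon contact comes out as C9-C6 measuring 2.24 Å at the transition state. On that distance, the forecast of 2.20 Å for C9-C6 is 0.04 Å shorter than the calculated value and counts as a hit. The carbon-oxygen contact is found as O3-C4 measuring 2.31 Å. The forecast of 2.45 Å for O3-C4 is 0.14 Å longer than the calculated value and counts as a hit. For scale, the finished ring has C9-C6 measuring 1.52 Å at the product end of the path and O3-C4 measuring 1.46 Å.

How much bonding is there at these distances? A convention is needed here: the charges are IAO charges and the bond orders are of Wiberg's kind, in the IAO basis, at B3LYP-D3(BJ)/def2-SVP. By that count the bond order of C9-C6 at the transition state, 0.25, and that of O3-C4, 0.21, are about the same. The double bond of partner B shows a bond order of 1.56 for C6-C4 at the transition state, and the former triple bond of partner A shows a bond order of 2.05 for C9-N7. Over both new bonds, the two forming bonds have made 25% of their change in bond order on average. As to where the saddle point lies on the path: the blind forecast that the transition state would be early holds: this is an early transition state.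

The orbitals and the charge flow come next. For the two possible pairings, the gap from the HOMO of partner B to the LUMO of partner A at B3LYP-D3(BJ)/def2-SVP, 7.4 eV, is larger than the gap from the HOMO of partner A to the LUMO of partner B at B3LYP-D3(BJ)/def2-SVP, 3.3 eV. In the calculation partner A has given up 0.06 e of charge at the transition state.

That leaves the energies, and their convention comes in front: the level is ωB97M-V/def2-TZVP//B3LYP-D3(BJ)/def2-SVP in the gas phase and the energies are given in electronic energy, unless something else is named; a barrier is counted from the separated molecules. Splitting the climb into parts, the 13.7 kcal/mol of electronic energy to distort partner A, the 3.3 kcal/mol of electronic energy to distort partner B and the electronic interaction energy of -15.6 kcal/mol between them add up to the barrier of 1.4 kcal/mol in electronic energy above the separated molecules at B3LYP-D3(BJ)/def2-SVP in the gas phase. The whole step ends at a reaction energy in electronic energy between the separate, relaxed molecules of the two sides at ωB97M-V/def2-TZVP//B3LYP-D3(BJ)/def2-SVP in the gas phase that comes to -50.1 kcal/mol. The height of the saddle point depends on the method: with the saddle point and the minima on both sides kept as optimised at B3LYP-D3(BJ)/def2-SVP, the barrier in electronic energy above the separated molecules in the gas phase comes to 1.4 kcal/mol at B3LYP-D3(BJ)/def2-SVP, 7.5 kcal/mol at B3LYP/6-31G(d), 4.0 kcal/mol at PBE0-D3(BJ)/def2-TZVP, 6.0 kcal/mol at ωB97X-D/def2-SVP and 6.2 kcal/mol at ωB97M-V/def2-TZVP. For the height itself, the blind forecast of 9.0 kcal/mol for the barrier in electronic energy above the separated molecules at ωB97M-V/def2-TZVP//B3LYP-D3(BJ)/def2-SVP in the gas phase lies 2.8 kcal/mol over the calculated value.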